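`C1COC([C@H:8]2[CH:2]=[CH:3][O:7]2)O1>>C1COC(/[CH:8]=[CH:2]/[CH:3]=[O:7])O1` and `C[Si](C)(C)[C@H:8]1[CH:2]=[CH:3][O:7]1>>C[Si](C)(C)/[CH:8]=[CH:2]/[CH:3]=[O:7]`.

The two reactions shown share their class: either one, taken from left to right as drawn, is a four-electron ring opening of a 2H-oxete.

The single change between the two structures is the group on C8: the 1,3-dioxolan-2-yl member carries a 1,3-dioxolan-2-yl group there, and the trimethylsilyl member carries a trimethylsilyl group. The left-hand side of each reaction is a four-membered ring holding one oxygen and one carbon-carbon double bond. The right-hand side is an open-chain unsaturated aldehyde. In both members O7-C8 breaks and the ring is gone. O7-C3 rises to a double bond, C2-C8 rises to a double bond, and C3-C2 drops to a single bond. The changed group sits directly on C8 on each side, an atom whose bonds change: on the left-hand side C8 is a ring carbon bonded to O7, and on the right-hand side it is the chain end, double-bonded to C2.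

Either member's reaction energy is a difference between the reactant and the product, each at its lowest located minimum: right-hand side less left-hand side; lower means more negative or less positive, and a lower member is named only where the two differ by more than 1.0 kcal/mol; what is compared throughout is the reaction energy at B3LYP-D3(BJ)/def2-SVP in the gas phase; neither kind of energy has structures of its own: structures and harmonic frequencies are those of B3LYP-D3(BJ)/def2-SVP; the conditions behind a free energy are an ideal gas at 1 atm for each molecule, and 298.15 K.

The reaction energies in electronic energy are -28.0 kcal/mol (the 1,3-dioxolan-2-yl member) and -30.5 kcal/mol (the trimethylsilyl member); the difference comes to 2.5 kcal/mol, and the lower value belongs to the trimethylsilyl member.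

In free energy, -29.7 kcal/mol is computed as the reaction energy of the 1,3-dioxolan-2-yl member, -31.7 kcal/mol as that of the trimethylsilyl member; the difference comes to 2.0 kcal/mol, and the lower value belongs to the trimethylsilyl member.

The trimethylsilyl member's reaction energy less the 1,3-dioxolan-2-yl member's equals the energy of an exchange on paper, in which the trimethylsilyl member's reaction runs forwards and the 1,3-dioxolan-2-yl member's backwards.

From electronic energy to free energy, -1.7 kcal/mol is the shift of the 1,3-dioxolan-2-yl member's reaction energy and -1.2 kcal/mol that of the trimethylsilyl member's; the difference was -2.5 kcal/mol and becomes -2.0 kcal/mol: a change of 0.5 kcal/mol.

The count for this class covers 368 pairs built from 264 reactions: a pair's difference changes by a median of 0.4 kcal/mol, against 1.4 kcal/mol for a reaction energy alone, both as sizes; in eight pairs out of ten the change is 0.7 kcal/mol or less; a lower member can be named in electronic energy in 303 pairs: in free energy the same member is lower in 290, the other in none, and the call is too close in 13; that count includes this pair.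

If the pair is a new one of this class, take the difference in free energy to be its value in electronic energy: within 0.7 kcal/mol of that value eight times out of ten; the lower member stays the lower in 290 of 303 pairs that can be ranked; for a single reaction energy the median shift is 1.4 kcal/mol, two times the difference's 0.4 kcal/mol or more; the 0.7 kcal/mol reflects how the differences scatter, not how accurate the harmonic treatment is.

For this pair the rule is off by 0.5 kcal/mol, a miss within the 0.7 kcal/mol that covers eight pairs in ten; the ranking is the same both times: the trimethylsilyl member lies lower in electronic energy and in free energy.

How often such an estimate holds was counted on some computed cases of the class; for further cases it may hold less often.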